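B: How high is the barrier for the step `c1cc2[C@:9]([CH2:8]C(=O)c3ccc(cc3)OC)(C(=O)Nc2c(Cl)c1)[O:7][C:2](C)=[O:3]>>c12c(c(ccc2)Cl)NC(/[C:9]1=[CH:8]/C(c1ccc(cc1)OC)=O)=O.[OH:3][C:2](=[O:7])C`?

A: Read left to right, the step is a loss of acetic acid from an acetate.

B: Which bonds change, atom by atom?

A: O3-H8 forms, C8-H8 breaks and C9-O7 breaks. So H8 leaves C8 for O3, the carbonyl oxygen of the acetate, and the acetate leaves C9 through O7.

B: And the acetate itself? Which oxygen gets which bond?

A: In the reactant, C2 carries a double bond to O3 and a single bond to O7. In acetic acid, C2-O3 drops to a single bond and O7-C2 becomes double. In the other product, C8-C9 becomes double.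

B: What stands on those two carbons?

A: C8 bears the ketone carbonyl, and that carbonyl carries the methoxyphenyl ring. C9 bears the amide carbonyl and an aromatic carbon of the ring that carries chlorine, and these two groups tie it into a ring with the nitrogen.

B: Two questions, then. How long are those bonds at the transition state, and does H8 sit nearer to C8 or to O3?

A: For comparison, the optimised structures give C8-H8 at 1.09 Å at the reactant end and a C9-O7 distance of 1.43 Å at the path's reactant end. Next comes O3-H8 at 1.06 Å and C9-O7 at 1.67 Å and C8-H8 at 1.64 Å at the saddle point. Acetic acid shows O3-H8 of length 0.98 Å at the end of the path.

B: And the bonding in that saddle point?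

A: Here, the bond orders are of Wiberg's kind, from GFN2-xTB. The bonds that form and break show an O3-H8 bond order of 0.64 in the transition state, a C8-H8 bond order of 0.17 and a C9-O7 bond order of 0.58. The two carbon-oxygen bonds of the acetate group carry a C2-O3 bond order of 1.38 and an O7-C2 bond order of 1.44. The link between the two carbons stands at a C8-C9 bond order of 1.16.

B: Back to my opening question. How high?

A: Structures and energies are those of the neural network potential OrbMol v2. The potential stands in for ωB97M-V with def2-TZVPD. A small network taught on like steps at the potential's target DFT level adjusted the electronic energies and left the geometries unchanged. In this step, numbers mean gas-phase free energy (298 K, 1 atm, low modes after Grimme), counted from the starting minimum. The step comes out with an activation barrier of 35.3 kcal/mol. The barrier comes from one starting conformer.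

B: And where does the step end, once acetic acid has formed?

A: The balance of the step is an energy change of -3.4 kcal/mol from one end of the path to the other, the products staying together as one complex. A hydrogen bond that is not drawn joins the former H8 to a carbonyl oxygen at the end. The thermal terms stem from the potential without the correction.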